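The reactant `CC(C)(C)O/[CH:7]=[CH:1]\[O:6][CH2:8][CH:9]=[CH2:5]` is an allyl vinyl ether. The ether oxygen O6 joins the vinyl carbon C1 to the allylic methylene C8. C1 is doubly bonded to C7, and C7 carries a tert-butoxy group that stands cis to O6 across this double bond. On the allyl side C8 is bonded to C9, which is doubly bonded to the terminal methylene C5. In the product `CC(C)(C)O[C@H:7]([CH2:5][CH:9]=[CH2:8])[CH:1]=[O:6]` the allyl group sits on C7, and C1 with O6 has become an aldehyde group. Two changes are drawn outright: C7-C5 forms and O6-C8 breaks. Around them, C1-O6 rises to a double bond, C8-C9 rises to a double bond, C7-C1 drops to a single bond and C9-C5 drops to a single bond. The six reacting atoms C7, C1, O6, C8, C9 and C5 make up a ring of six atoms at the transition state, and its shape is a boat.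

What would one expect from these structures alone? The forecaster reasoned that the boat ring sets the two fragments eclipsed over one another, and it reasoned that this arrangement should be costly. The forecaster thought the tert-butoxy group on C7 would do nothing to ease the passage, so the barrier was expected to stay high. The forecaster argued that the carbon-oxygen bond should give way readily because its oxygen becomes a carbonyl oxygen, while the two terminal carbons were expected to meet only afterwards. The transition state was expected to be central. The forecaster pictured both changes in a single passage over one saddle, and it expected no intermediate.

Two conventions are needed for the walk along the path. On the energies, unless something else is named, an energy here is an electronic energy at B3LYP-D3(BJ)/def2-SVP in the gas phase, and a barrier is counted from the minimum at the reactant end of the path. On the bonds, by bond order is meant the Wiberg bond order in the IAO basis.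

The place to start is the reactant end, with the two bonds that are drawn as changing. 4% into the stretch of the path in which the bonds change, the electronic energy at B3LYP-D3(BJ)/def2-SVP in the gas phase stands at 12.9 kcal/mol above the minimum at the reactant end of the path; C7-C5 is 2.81 Å long (bond order 0.03), O6-C8 is 1.56 Å long (0.83). The next thing to look at is the top of the profile. The climb amounts to a 28.0 kcal/mol barrier in electronic energy above the minimum at the reactant end of the path at B3LYP-D3(BJ)/def2-SVP in the gas phase. On the same geometries, the second level yields a 34.3 kcal/mol barrier in electronic energy above the minimum at the reactant end of the path at ωB97M-V/def2-TZVP//B3LYP-D3(BJ)/def2-SVP in the gas phase. As to the height, the blind forecast of 33.0 kcal/mol for the barrier in electronic energy above the minimum at the reactant end of the path at B3LYP-D3(BJ)/def2-SVP in the gas phase was 5.0 kcal/mol too high. Where on the path does this top lie? The transition state comes at 41% of the stretch of the path in which the bonds change. The blind forecast that the transition state would be central holds: judged by how far the bond changes have come, the transition state is central.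

Beyond the saddle point the same two bonds are worth another look. 76% into the stretch of the path in which the bonds change, the electronic energy at B3LYP-D3(BJ)/def2-SVP in the gas phase stands at 17.3 kcal/mol above the minimum at the reactant end of the path; C7-C5 is 2.04 Å long (bond order 0.65), O6-C8 is 2.46 Å long (0.05). Which of the two bonds changes first can be read from their midpoints: O6-C8 is half changed at 29% of the stretch of the path in which the bonds change, and C7-C5 is half changed at 63% of that stretch. Turning to the sequence: the blind forecast that O6-C8 would change before C7-C5 along the path holds: along the path C7-C5 lags behind O6-C8. On the shape of the profile, the forecast that the path would run in one stage holds: the path has a single stage.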